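We begin with which groups sit on the reacting atoms, and the whole step goes on the board for that: `C[c:5]1[cH:1][cH:4]c(=O)o[cH:3]1.FC(F)(F)[C:7]#[CH:9]>>C[C:5]1=[CH:1][C@@H:4]2C(=O)O[C@H:3]1[CH:9]=[C:7]2C(F)(F)F`. On the ring, C4 stands next to the ring carbonyl, C3 is bonded to the ring oxygen, and C5, the neighbour of C3, carries the methyl group. On the alkyne, C7 bears the trifluoromethyl group and C9 bears a hydrogen. Two bonds must form, C4-C7 and C3-C9. The product is drawn with a double bond at C1-C5 and another at C7-C9.

The step drawn here, read from left to right, is a Diels-Alder reaction of a 2-pyrone with an alkyne.

What would we expect from these structures alone? The blind forecaster reasoned that the ring oxygen and the trifluoromethyl group would polarize the pair and ease the climb. It expected the ring to give up part of its delocalization. The alkyne should bend reluctantly from its linear shape. Both partners should have to distort on the way to the bicyclic arrangement. The forecaster concluded that these costs would keep the barrier up. For the overall step, the forecaster judged that trading pi bonds for two new sigma bonds would pay well in itself. It expected the lost delocalization and the new bicycle to eat into that gain. The forecaster inferred a moderately downhill step, short of what open-chain dienes give with alkynes.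

Let us agree on the convention for the numbers: barriers are counted from the separated molecules; unless something else is named they are given in electronic energy, in the gas phase, at ωB97M-V/def2-TZVP//B3LYP-D3(BJ)/def2-SVP. The calculation arrives at a 19.7 kcal/mol barrier in electronic energy above the separated molecules at ωB97M-V/def2-TZVP//B3LYP-D3(BJ)/def2-SVP in the gas phase. On the height of the climb, the blind forecast of 25.0 kcal/mol for the barrier in electronic energy above the separated molecules at ωB97M-V/def2-TZVP//B3LYP-D3(BJ)/def2-SVP in the gas phase came out 5.3 kcal/mol too high.

Where does the count start? The separated molecules are one zero. The other is the minimum at the reactant end of the path. That second zero gives a 26.2 kcal/mol barrier in electronic energy above the complex of the two partners at ωB97M-V/def2-TZVP//B3LYP-D3(BJ)/def2-SVP in the gas phase. How far apart do the two zeros lie? Counted from the complex of the two partners the barrier in electronic energy at B3LYP-D3(BJ)/def2-SVP in the gas phase is 8.6 kcal/mol higher than counted from the separated molecules. Keep basis-set superposition in mind: with a double-zeta basis, partners that sit close use each other's basis functions, so the complex and the saddle point both come out a few kcal/mol too low relative to the separated molecules.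

Now we hold the structures still and change the method. Keeping the structures of the saddle point and of the minima on both sides as B3LYP-D3(BJ)/def2-SVP gave them, the barrier in electronic energy above the separated molecules in the gas phase is 15.5 kcal/mol at B3LYP-D3(BJ)/def2-SVP, 23.6 kcal/mol at B3LYP/6-31G(d), 20.1 kcal/mol at M06-2X/def2-TZVP, 13.1 kcal/mol at PBE0-D3(BJ)/def2-SVP and 19.7 kcal/mol at ωB97M-V/def2-TZVP. We take the shifts one at a time. Set against B3LYP-D3(BJ)/def2-SVP, B3LYP/6-31G(d)//B3LYP-D3(BJ)/def2-SVP raises the barrier, counted from the separated molecules, by 8.1 kcal/mol, both in electronic energy in the gas phase. Then, set against B3LYP-D3(BJ)/def2-SVP, M06-2X/def2-TZVP//B3LYP-D3(BJ)/def2-SVP raises the barrier, counted from the separated molecules, by 4.6 kcal/mol, both in electronic energy in the gas phase. And finally, set against B3LYP-D3(BJ)/def2-SVP, PBE0-D3(BJ)/def2-SVP//B3LYP-D3(BJ)/def2-SVP lowers the barrier, counted from the separated molecules, by 2.4 kcal/mol, both in electronic energy in the gas phase.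

Solvent comes in at the end, and we take the two media in turn. Going from the gas phase to a conductor-like polarizable continuum model of acetonitrile at B3LYP-D3(BJ)/def2-SVP, in electronic energy, moves the barrier, counted from the separated molecules, by 0.0 kcal/mol, which counts as about the same, and going from the gas phase to the SMD (solvation model based on density) continuum model of acetonitrile at B3LYP-D3(BJ)/def2-SVP, in electronic energy, moves the barrier, counted from the separated molecules, by 0.7 kcal/mol, which counts as about the same. For the other medium, going from the gas phase to a conductor-like polarizable continuum model of toluene at B3LYP-D3(BJ)/def2-SVP, in electronic energy, moves the barrier, counted from the separated molecules, by 0.1 kcal/mol, which counts as about the same, and going from the gas phase to the SMD (solvation model based on density) continuum model of toluene at B3LYP-D3(BJ)/def2-SVP, in electronic energy, moves the barrier, counted from the separated molecules, by 0.1 kcal/mol, which counts as about the same.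

Where does the step lead? We write down a reaction energy in electronic energy between the minima at the two ends of the path at B3LYP-D3(BJ)/def2-SVP in the gas phase that comes to -37.2 kcal/mol. The step has a reaction energy in electronic energy between the minima at the two ends of the path at ωB97M-V/def2-TZVP//B3LYP-D3(BJ)/def2-SVP in the gas phase that comes to -41.2 kcal/mol. It also has a reaction energy in electronic energy between the separate, relaxed molecules of the two sides at ωB97M-V/def2-TZVP//B3LYP-D3(BJ)/def2-SVP in the gas phase that comes to -47.7 kcal/mol. The blind forecast of -22.0 kcal/mol for the reaction energy in electronic energy between the separate, relaxed molecules of the two sides at ωB97M-V/def2-TZVP//B3LYP-D3(BJ)/def2-SVP in the gas phase came out 25.7 kcal/mol too high.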